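Here is the problem we put on the board: `C=[CH:5][N:9](C)O.N[CH:1]=[CH2:7]>>C=[CH:5][C@H:1](N)[CH2:7][N:9](C)O`. How high is the barrier, and what is the reaction energy, when both are given in the following convention? The RGD1 data set reports no path followed from this saddle point at a DFT level; it assigned the saddle point to this reaction with a trained classifier. The saddle point and the energies are the set's: electronic energies at B3LYP-D3/TZVP in the gas phase, each side as the set optimised it, each molecule on its own. Ours, at B3LYP-D3(BJ)/def2-SVP on the set's geometries, are the bond orders (Wiberg, IAO basis) and the IAO charges.

We read the structures as drawn. In `C=[CH:5][N:9](C)O` the nitrogen N9 carries a methyl group, a hydroxyl group and the vinyl carbon C5. In `N[CH:1]=[CH2:7]` the carbon C1 bears the amino group and is doubly bonded to the methylene carbon C7. In the product `C=[CH:5][C@H:1](N)[CH2:7][N:9](C)O` the vinyl group sits on C1 and the nitrogen on C7. So C5-C1 forms, N9-C7 forms, N9-C5 breaks, and C1-C7 drops to a single bond. The reacting atoms C5, C1, C7 and N9 form a ring of four atoms at the transition state.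

What do we have to ask of that ring? Which of the two new bonds has come further? On that question, at the transition state, C5-C1 is less advanced than N9-C7, because the bond order of C5-C1 at the transition state, 0.31, is smaller than that of N9-C7, 0.68. How does the new bond at nitrogen compare with the old one? Here at the transition state, N9-C7 is further along than N9-C5, and N9-C7 at the transition state, 1.67 Å, is longer than N9-C5, 1.49 Å. Where does the saddle point stand overall? The bond orders say that on average the three forming and breaking bonds stand at 39% of their change in bond order at the transition state, and this is an early transition state.

Now, how high is the climb? The calculation gives a 59.0 kcal/mol barrier above the separate reactants. And what is the reaction energy? The same calculation has a reaction energy of -16.0 kcal/mol. For the way back there is a reverse barrier above the product that comes to 75.0 kcal/mol.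

The answer: a barrier of 59.0 kcal/mol above the separate reactants at B3LYP-D3/TZVP; a reaction energy of -16.0 kcal/mol at B3LYP-D3/TZVP.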